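`Oc1c[c:2]([C:8](=[O:7])[NH:5][c:3]2[n:6]cc(n2C)-c2ccc(OC)cc2)[cH:4]cc1`

The moving part is the bond C8-N5, between the carbonyl carbon and the nitrogen that carries H5, and we draw it here: `Oc1c[c:2]([C:8](=[O:7])[NH:5][c:3]2[n:6]cc(n2C)-c2ccc(OC)cc2)[cH:4]cc1`

The motion is a turn around the bond from carbon to nitrogen of an N-aryl amide. On the carbonyl side we have a hydroxyphenyl ring joined through C2, and on the nitrogen side an imidazole ring joined through C3, with N6 on one flank of C3 and a methyl-bearing ring nitrogen on the other. Both geometries and energies come from a neural network potential, OrbMol v2.

The forecaster read C8-N5 as an amide bond with partial double-bond character, one whose turning breaks the overlap between the lone pair on N5 and the carbonyl. With H5 on the side of O7, C3 stood opposite O7 beside the hydroxyphenyl ring, and the forecaster took this start for the less favoured form of a secondary amide, lying above the end and therefore facing a shorter climb. A weak contact between the hydrogen on C4 and N6 seemed to ease that strain a little, and losing it at the top looked cheap. Two further things pointed to a lower barrier: N5 already shared its lone pair with the imidazole through C3, and the aryl group on C8 competed for the carbonyl, both leaving less amide resonance to lose. At the saddle the forecaster pictured N5 pyramidalised, its lone pair lying perpendicular to the carbonyl π system, with the imidazole free to keep some conjugation or to escape the methyl group on its ring nitrogen. The forecaster therefore started from the climb of a simple gas-phase amide, took a little off it, and let the axis stretch toward a single bond at the saddle.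

Now we put the calculation on the board. Gas-phase electronic energy is meant, counted from the starting minimum, if nothing else is said. We read a climb of 14.7 kcal/mol in electronic energy to the saddle point, and beside it we write a barrier of 14.4 kcal/mol in free energy at 298 K, low modes treated after Grimme. The barrier comes from one initial conformer. For the barrier in electronic energy the forecast stood at 13.5 kcal/mol, 1.2 kcal/mol too low. The end minus the start comes to -0.2 kcal/mol in electronic energy, and the two count as level. In free energy at 298 K the end lies at -0.3 kcal/mol against the start. The potential was built to copy ωB97M-V/def2-TZVPD.

Next we follow the atoms around the axis. The side of O7 is held by H5 in the first minimum and by C3 in the second minimum. In the first minimum the dihedral angle O7-C8-N5-H5 is about 10°, at the saddle point 68°, in the second minimum about -175°. The dihedral angle O7-C8-N5-C3 moves from about -175° through -59° at the transition state to about -15°. At the saddle point both groups on N5 lean toward O7, one on each face of the carbonyl plane. C8-N5 is 1.45 Å at the transition state, against 1.38 Å in the first minimum and 1.37 Å in the second minimum. On the axis at the transition state the forecaster offered 1.44 Å, which is 0.01 Å too short. In the first minimum the sum of the three bond angles at N5 is 359°, at the saddle point about 335°, in the second minimum 356°. The twist about C3-N5 (zero when flat) is about 65° in the first minimum, about 80° at the saddle and about 65° in the second minimum. The group joined through C8-C2 turns as well. The twist about C8-C2 (zero when flat) goes from about 40° in the first minimum to about 10° at the transition state and to about 30° in the second minimum. Only one of the two ways over the top was followed.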